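Bonds to make and break in `C[Si](C)(C)C[C:5](=[CH2:1])[N-:3][N+:4]#[C:9]C>>C[Si](C)(C)C[C:5]1=[N:3][N:4]=[C:9](C)[CH2:1]1`: C9-C1 forms, and it is the one new bond. As drawn, from left to right, this step is a 1,5-electrocyclisation of an N-vinyl nitrile imine.

Reactant first, read along the chain. It is open, with no ring anywhere. C1 is a terminal methylene, double-bonded to C5. C5 carries two further substituents: N3, and a trimethylsilylmethyl group, meaning a methylene linking C5 to a silicon with three methyl groups. N3 bears the formal negative charge and is singly bonded to N4. N4 bears the formal positive charge and is triply bonded to C9, so the two charged nitrogens stand side by side. C9 carries a methyl group. Five atoms in a row do the work: C1, C5, N3, N4, C9, with C1 and C9 as the two ends of that row.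

Every other change is one of order, and nothing breaks outright. C5-C1 drops to a single bond. N3-C5 rises to a double bond. C9-N4 goes from triple to double as drawn. N3-N4 is drawn single on both sides.

The product is a neutral five-membered ring, closed by C9-C1. C1 is now a ring methylene between C5 and C9. C5 bears the trimethylsilylmethyl group and C9 the methyl group, and each of these two ring carbons now has a double bond to a ring nitrogen.

Gas phase, electronic energies, barriers from the reactant at its lowest located minimum; the geometries come from B3LYP-D3(BJ)/def2-SVP. This step's barrier is 16.6 kcal/mol at B3LYP-D3(BJ)/def2-SVP and 15.1 kcal/mol at B3LYP-D3(BJ)/def2-TZVP: it moves by -1.5 kcal/mol. That move has a median of -1.1 kcal/mol in its class (52 steps computed alike) and runs from -1.4 kcal/mol to -0.9 kcal/mol in eight of ten: this step lies under the lower end of that span. In eight of ten or more of these steps the class's median, added to the barrier at B3LYP-D3(BJ)/def2-SVP, gave the barrier at B3LYP-D3(BJ)/def2-TZVP to within 0.3 kcal/mol: on a next step of the class computed alike allow for that much. This step's own sum, 15.5 kcal/mol, misses its barrier at B3LYP-D3(BJ)/def2-TZVP by 0.4 kcal/mol: more than the allowance; without the median added the miss is 1.5 kcal/mol; this step is itself among the 52 steps counted.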